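How high a barrier stands between the methanethiolate and this substrate? Look at the reaction as drawn: `N1(CCC=CC1=O)C(/C=C/c1ccc(/[CH:7]=[CH:3]/[C:4](=O)N2C(C=CCC2)=O)cc1)=O.C[S-:2]>>C1(N(/[C:4]([O-])=[CH:3]\[C@H:7](c2ccc(/C=C/C(N3C(C=CCC3)=O)=O)cc2)[S:2]C)CCC=C1)=O`. The reaction is a conjugate addition of a thiolate to an unsaturated carbonyl compound.

Now read the structures with me. The substrate carries two identical arms at para positions of a benzene ring, and the carbonyl carbon of each arm is bonded to the nitrogen of a six-membered ring. In the product, the second arm stands as it does in the reactant, so your attention belongs on the labelled atoms. What must change there? C7-S2 forms. C3-C7 becomes a single bond. C4-C3 rises to a double bond, the carbonyl double bond at C4 drops to a single bond, and the negative charge of the product sits on the oxygen bonded to C4. What sits on the reacting atoms? C7 bears the benzene ring, while C4 bears that oxygen and the ring nitrogen. Both energies and geometries are those of OrbMol v2 (a neural network potential). The potential imitates ωB97M-V with def2-TZVPD. A small network taught on like steps at the potential's target DFT level corrected both geometries and energies.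

So what separates sulfur from carbon at the transition state? The computed structure shows C7-S2 of length 2.61 Å in the transition state, set beside C7-S2 of length 1.85 Å at the path's end. How far has each bond changed? For this question, note that GFN2-xTB provided both the charges and the Wiberg bond orders. In the calculation you find C7-S2 with a bond order of 0.23 at the saddle point, beside C3-C7 with a bond order of 1.56 and C4-C3 with a bond order of 1.19. Which partner supplies the electrons? The methanethiolate has given up electron density at the saddle point, and the substrate has taken up electron density at the transition state.

Now for the energy: numbers mean gas-phase electronic energy, measured from the two partners' complex. How high is it, then? The computation shows a 7.3 kcal/mol barrier. And where does the step finish? This step comes out with an energy change of -3.2 kcal/mol from the first minimum to the last. The barrier starts from one conformer and arrangement of the partners, and a lower one is not ruled out. The saddle point lies below the separated partners.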